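`C/[N:4]=[N+:7](\C)[N-:6]C(=O)C(F)(F)F.Cl[C:8]#[CH:3]>>C[N:4]1[N:7](C)[N:6](C(=O)C(F)(F)F)[CH:3]=[C:8]1Cl`

`C/[N:4]=[N+:7](\C)[N-:6]c1ccccc1Cl.Cl[C:8]#[CH:3]>>C[N:4]1[N:7](C)[N:6](c2ccccc2Cl)[CH:3]=[C:8]1Cl`

One class holds both reactions shown: taken from left to right as drawn, either one is a 1,3-dipolar cycloaddition of an azimine to an alkyne.

The trifluoroacetyl member and the 2-chlorophenyl member share the same alkyne, with chlorine on C8 and hydrogen on C3, and the same chain of three nitrogen atoms, N4, N7 and N6, in which N4 and N7 each carry a methyl group. On the left-hand side of each reaction stand two separate molecules: the alkyne and the azimine, with a positive formal charge on N7 and a negative one on N6. On the right-hand side stands one molecule, a five-membered ring of N4, N7, N6, C3 and C8. Two bonds are new there, N4-C8 and N6-C3, and the ring closes through them. The double bond N4-N7 of the left-hand side is a single bond on the right-hand side, the triple bond C8-C3 is a double bond, and the formal charges on N7 and N6 are gone. The one group that is changed stands on N6. In the trifluoroacetyl member, N6 carries a trifluoroacetyl group, bound through its carbonyl carbon; in the 2-chlorophenyl member, it carries a benzene ring, bound through a ring carbon whose neighbour holds a chlorine atom. On both sides of each reaction the group sits directly on N6, an atom that acquires a new bond, and on the right-hand side N6 is a ring atom between N7 and C3.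

One definition serves both members: right-hand side less left-hand side, taken between the separate, relaxed molecules of the two sides; what is compared throughout is the electronic reaction energy in the gas phase; the four numbers rest on the structures optimised at B3LYP-D3(BJ)/def2-SVP; lower means more negative or less positive, and a lower member is named only where the two differ by more than 1.0 kcal/mol. The trifluoroacetyl member's reaction energy at B3LYP-D3(BJ)/def2-SVP amounts to -69.6 kcal/mol, the 2-chlorophenyl member's to -61.5 kcal/mol: the trifluoroacetyl member is lower in reaction energy by 8.1 kcal/mol. The reaction energies at B3LYP-D3(BJ)/def2-TZVP are -59.1 kcal/mol (the trifluoroacetyl member) and -53.5 kcal/mol (the 2-chlorophenyl member); the two differ by 5.6 kcal/mol, with the trifluoroacetyl member the lower. The difference, the 2-chlorophenyl member's reaction energy less the trifluoroacetyl member's, is what a formal exchange would cost or give: the 2-chlorophenyl member's reaction forwards together with the trifluoroacetyl member's backwards. The step from B3LYP-D3(BJ)/def2-SVP to B3LYP-D3(BJ)/def2-TZVP changes the reaction energy of the trifluoroacetyl member by +10.5 kcal/mol and that of the 2-chlorophenyl member by +8.0 kcal/mol; the difference between the two changes by 2.5 kcal/mol, from +8.1 kcal/mol to +5.6 kcal/mol. For this class the count runs over 590 pairs, which draw on 390 reactions: a reaction energy shifts by 9.5 kcal/mol in the median, a difference by 1.1 kcal/mol (sizes only); eight in ten differences change by 1.8 kcal/mol at most; of 463 pairs with a lower member at B3LYP-D3(BJ)/def2-SVP, that member is still the lower at B3LYP-D3(BJ)/def2-TZVP in 425, the other one in none, and the call is too close in 38; the pairs counted for the class include this pair. Looking ahead to the next pair of this class, no correction is applied: the difference at B3LYP-D3(BJ)/def2-SVP is taken over at B3LYP-D3(BJ)/def2-TZVP, and eight times out of ten that misses by 1.8 kcal/mol or less; the ranking is kept in 425 of 463 ranked pairs; for a single reaction energy the median shift is 9.5 kcal/mol: at least twice a difference's 1.1 kcal/mol; whether either level is right in itself, these counts do not say. The rule, applied to this pair, misses by 2.5 kcal/mol, outside the 1.8 kcal/mol allowed; the ranking is the same both times: the trifluoroacetyl member lies lower at B3LYP-D3(BJ)/def2-SVP and at B3LYP-D3(BJ)/def2-TZVP.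

How often such an estimate holds was counted on some computed cases of the class; for further cases it may hold less often.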